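`[CH2:1]=[S+:2][O-:5].C[C:4](C)=[CH:9]c1cccnc1`

Notes for later, straight off the drawing: C4 carries two methyl groups; C9 carries one hydrogen and a pyridine ring, attached through the ring carbon two bonds from the ring nitrogen; C1 is a bare methylene end. The whole step as drawn: `[CH2:1]=[S+:2][O-:5].C[C:4](C)=[CH:9]c1cccnc1>>C[C:4]1(C)[CH2:1][S:2][O:5][C@H:9]1c1cccnc1`. The step drawn here, read from left to right, is a 1,3-dipolar cycloaddition of a sulfine (a thiocarbonyl oxide) to an alkene. The sulfine is `[CH2:1]=[S+:2][O-:5]`, a chain of three heavy atoms: C1 double-bonded to S2, with the formal positive charge on S2 and the formal negative charge on O5. The alkene is `C[C:4](C)=[CH:9]c1cccnc1`, with its double bond between C4 and C9. The product side holds one neutral molecule, `C[C:4]1(C)[CH2:1][S:2][O:5][C@H:9]1c1cccnc1`, whose ring of five atoms runs C1, S2, O5, C9, C4 and back to C1. Two bonds are new there, C1-C4 and O5-C9: the methylene end is bonded to the carbon with the methyl groups, the oxygen to the carbon with the pyridine ring. No bond breaks as drawn. C1-S2 drops to a single bond, and C4-C9 drops to a single bond. S2 has two single bonds in the product, to C1 and O5, and no formal charge. C9 is a stereocentre in the product, drawn with one configuration. Electronic energies in the gas phase are used throughout; reaction energies are differences between the separate, relaxed molecules of the two sides; the two levels differ in how the energy is computed, not in the structures: the geometries are those of B3LYP-D3(BJ)/def2-SVP. This step's reaction energy reads -43.8 kcal/mol at B3LYP-D3(BJ)/def2-SVP and -35.9 kcal/mol at ωB97M-V/def2-TZVP, a shift of +7.9 kcal/mol. Over 512 counted steps of this class, the shift has a median of +8.1 kcal/mol, eight of ten from +6.5 kcal/mol to +9.6 kcal/mol; this step is among those counted and lies inside that span. On a further step of the class, the class's rule gives that step's reaction energy at ωB97M-V/def2-TZVP as the one at B3LYP-D3(BJ)/def2-SVP plus 8.1 kcal/mol; 1.6 kcal/mol is the margin, as far as that span reaches from the median; it is the shift's spread that the margin measures: how near either level comes to the true value is another matter. Applied to this step, the rule turns -43.8 kcal/mol into -35.7 kcal/mol (plus 8.1 kcal/mol); the value computed at ωB97M-V/def2-TZVP is -35.9 kcal/mol; the difference, 0.2 kcal/mol, is inside the margin.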